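A: The forecaster could see the structures and the bonds that change; it could see no computed number. Here is the step as drawn: `COc1ccc([C:1]2=[CH:3][CH2:7]C[CH2:4]2)cc1>>COc1ccc([C:1]2=[CH:4]C[CH:7]=[CH:3]2)cc1.[H][H]`.

B: What is it called, and what can be read off the drawing?

A: The step drawn here, read from left to right, is a loss of dihydrogen from a five-membered ring (a 1,4-elimination across the ring).

B: Walk me round the ring.

A: C1 carries the methoxyphenyl ring and is bonded to C4 and C3, with C3-C1 drawn double. C3 is bonded to C7, and a methylene carbon links C7 to C4. H4 stands on C4 and H7 on C7. H7-H4 forms, while H7-C7 and C4-H4 break. In the drawing, C1-C4 rises to a double bond, C7-C3 rises to a double bond, and C3-C1 drops to a single bond. The ring that remains keeps its five atoms, and the methylene carbon stays between C4 and C7.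

B: What would somebody make of that with the drawing alone?

A: The forecaster reasoned that both carbon-hydrogen bonds must be nearly broken before the new bond between the hydrogens is strong. It judged that this cost should set the barrier. It thought the conjugating aryl group on C1 would trim that barrier.

B: And the transition state?

A: The forecaster expected the diene and dihydrogen to lie clearly above the starting alkene. It concluded that the transition state would be late for that reason. It expected H7-H4 to be close to its final length at that point. It expected C4-H4 to be stretched too, because C4 gains the conjugated double bond to the aryl-bearing carbon.

B: Then let us go to the calculation. What are the energies?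

A: What follows is electronic energy at B3LYP-D3(BJ)/def2-TZVP on geometries from B3LYP-D3(BJ)/def2-SVP in the gas phase wherever nothing else is named, with each barrier counted from the reactant at its lowest located minimum. Between the two sides lies a 30.5 kcal/mol reaction energy in electronic energy between the separate, relaxed molecules of the two sides at B3LYP-D3(BJ)/def2-TZVP//B3LYP-D3(BJ)/def2-SVP in the gas phase.

B: And the top of the climb?

A: The calculation gives a 61.4 kcal/mol barrier in electronic energy above the reactant at its lowest located minimum at B3LYP-D3(BJ)/def2-TZVP//B3LYP-D3(BJ)/def2-SVP in the gas phase. The blind forecast of 61.0 kcal/mol for the barrier in electronic energy above the reactant at its lowest located minimum at B3LYP-D3(BJ)/def2-TZVP//B3LYP-D3(BJ)/def2-SVP in the gas phase was 0.4 kcal/mol too low, which counts as a hit.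

B: Now the geometry. Take the bond between the hydrogens.

A: The reference is H7-H4 at 0.76 Å at the product end of the path. The optimised saddle point has H7-H4 at 0.99 Å at the transition state. The forecast of 1.02 Å for H7-H4 was 0.03 Å too long, which counts as a hit.

B: What about C4-H4?

A: The path has C4-H4 at 1.11 Å at the reactant end of the path, and the saddle point has C4-H4 at 1.56 Å at the transition state. The forecast of 1.45 Å for C4-H4 was 0.11 Å too short.

B: And the partner bond on the other side of the ring?

A: Its computed values are H7-C7 at 1.11 Å at the reactant end of the path and H7-C7 at 1.59 Å at the transition state. H7-C7 at the transition state, 1.59 Å, and C4-H4, 1.56 Å, are about the same.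

B: What else describes the saddle point, beyond distances?

A: The bond orders are of Wiberg's kind, in the IAO basis and the charges are IAO charges, at B3LYP-D3(BJ)/def2-SVP. The three bonds that form or break have a bond order of 0.49 for H7-H4 at the transition state, a bond order of 0.39 for H7-C7 and a bond order of 0.40 for C4-H4. The ring bonds carry a bond order of 1.41 for C7-C3, a bond order of 1.34 for C1-C4 and a bond order of 1.42 for C3-C1.

B: Do the hydrogens carry any charge on the way?

A: The charge runs from 0.12 e on H7 at the reactant end of the path to 0.00 e on H7 at the transition state. On the other hydrogen it runs from 0.12 e on H4 at the reactant end of the path to 0.01 e on H4 at the transition state.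

B: How do the two carbon-hydrogen bonds behave along the path?

A: Along the path H7-C7 and C4-H4 change together, and the path runs in one stage. H7-C7 and C4-H4 are about equally far along at the transition state.

B: How far has each bond come, then?

A: H7-C7 stands at 59% of its change in bond order at the transition state, and C4-H4 stands at 57% of its change in bond order. H7-H4 stands at 49% of its change in bond order. On average the three forming and breaking bonds stand at 55% of their change in bond order, with a synchronicity of 0.94 at the transition state. The blind forecast that the transition state would be late does not hold: the saddle point is central.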